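`CC(C)O[C@@H:9]1[C:4](C)=[CH:3][O:1]1`

I have one bond to break, O1-C9, in `CC(C)O[C@@H:9]1[C:4](C)=[CH:3][O:1]1>>CC(C)O/[CH:9]=[C:4](\C)[CH:3]=[O:1]`. No new bond has to be made between atoms that start apart. The rest I read off the drawing. O1-C3 rises to a double bond. C4-C9 rises to a double bond. C3-C4 drops to a single bond. The reactant holds a four-membered ring. An isopropoxy group stands on C9 and a methyl group on C4. The product is an open chain with a carbonyl group at C3.

As drawn, from left to right, this step is a four-electron ring opening of a 2H-oxete.

Now the questions. How high is the saddle point between these two structures? From which point do I count it? What happens to that number when I keep the geometries and change the level? And where does the step end in energy?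

I need a convention before I quote anything. The level is ωB97M-V/def2-TZVP//B3LYP-D3(BJ)/def2-SVP in the gas phase, the energies are given in electronic energy and a barrier is counted from the reactant at its lowest located minimum, unless something else is named.

So I start with the main count, and for the climb I write down a barrier that comes to 14.6 kcal/mol in electronic energy above the reactant at its lowest located minimum at ωB97M-V/def2-TZVP//B3LYP-D3(BJ)/def2-SVP in the gas phase. One molecule enters the step, so I have one species to count from. I count once more and get a barrier that comes to 14.6 kcal/mol in electronic energy above the minimum at the reactant end of the path at ωB97M-V/def2-TZVP//B3LYP-D3(BJ)/def2-SVP in the gas phase.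

I move on to the levels and hold the structures fixed. On the geometries optimised at B3LYP-D3(BJ)/def2-SVP, the saddle point's and those of the minima on both sides, the barrier in electronic energy above the reactant at its lowest located minimum in the gas phase comes to 11.3 kcal/mol at B3LYP-D3(BJ)/def2-SVP, 10.7 kcal/mol at B3LYP-D3(BJ)/6-31G(d), 16.8 kcal/mol at M06-2X/def2-TZVP and 14.6 kcal/mol at ωB97M-V/def2-TZVP.

I compare these one at a time with the level of the geometries. Set against B3LYP-D3(BJ)/def2-SVP, B3LYP-D3(BJ)/6-31G(d)//B3LYP-D3(BJ)/def2-SVP moves the barrier, counted from the reactant at its lowest located minimum, by 0.6 kcal/mol: the two values count as about the same; both barriers are in electronic energy in the gas phase. Now the second comparison. Set against B3LYP-D3(BJ)/def2-SVP, M06-2X/def2-TZVP//B3LYP-D3(BJ)/def2-SVP raises the barrier, counted from the reactant at its lowest located minimum, by 5.5 kcal/mol; both barriers are in electronic energy in the gas phase.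

That leaves the end of the path, the open chain `C/C(C=O)=C\OC(C)C`. The step also shows a reaction energy of -24.8 kcal/mol in electronic energy between the minima at the two ends of the path at B3LYP-D3(BJ)/def2-SVP in the gas phase. I close on a reaction energy of -20.1 kcal/mol in electronic energy between the minima at the two ends of the path at ωB97M-V/def2-TZVP//B3LYP-D3(BJ)/def2-SVP in the gas phase.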